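Start with the groups on the reacting atoms, and read them off the reaction as drawn: `C[BH-:4](C)[O+:3]=[C:1](C)Cc1ccco1>>C[B:4](C)[O:3][C@@H:1](C)Cc1ccco1`. As drawn, from left to right, this step is a hydride shift from boron to carbon in the Lewis adduct of a borane and a carbonyl compound.

What do you find on boron? B4 carries two methyl groups and H4, and its fourth bond goes to O3, so you count four bonds at B4 and a formal negative charge there. And on the oxygen? O3 has a single bond to B4, a double bond to C1 and a formal positive charge. Now look at C1, the carbonyl carbon. It carries a methyl group and a methylene group, and that methylene group links it to a furan ring, attached at the ring carbon next to the ring oxygen.

Does the furan ring take part? Its atoms carry no labels, and it is drawn the same on both sides. The same goes for the methyl groups on B4 and C1.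

Which bonds change, then? One bond forms and one breaks: H4-C1 forms, and B4-H4 breaks. The C1-O3 bond drops to a single bond. B4-O3 is drawn as a single bond on both sides.

What do you have on the right? The product is a neutral boron compound in which O3 links B4 to C1. C1 now bears the former H4, O3, the methyl group and the methylene group: four different groups, so it is a stereocentre, drawn with one configuration. B4 now has three bonds, to its two methyl groups and to O3.

B3LYP-D3(BJ)/def2-SVP, gas phase, for energies, geometries and harmonic frequencies alike; in this class one molecule passes through the saddle point, and both barriers count from the reactant at its lowest located minimum. Zero-point energy is what a molecule's vibrations keep at absolute zero; a barrier takes in its change from starting point to saddle point. This reaction's barrier: 12.3 kcal/mol in electronic energy, 11.3 kcal/mol with zero-point energy; the correction is -1.0 kcal/mol. In the 177 reactions counted for this class the median correction is -0.9 kcal/mol, four in five from -1.2 kcal/mol to -0.7 kcal/mol. What to try on a further reaction of the class: take off 0.9 kcal/mol, allow a margin of 0.3 kcal/mol; at least four cases in five stayed inside that. Here: 12.3 kcal/mol less 0.9 kcal/mol leaves 11.4 kcal/mol, against 11.3 kcal/mol computed: 0.1 kcal/mol apart, inside the margin.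

How often such an estimate holds was counted on some computed cases of the class; for further cases it may hold less often.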